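Read the drawing for what sits on and next to the reacting atoms: `C1CO[B:6]([CH2:5][C:1]#[CH:3])O1.C[CH:9]=[O:7]>>C[C@H:9]([CH:3]=[C:1]=[CH2:5])[O:7][B:6]1OCCO1`. The step drawn here, read from left to right, is a propargylboration of an aldehyde, in which the far end of the triple bond takes the carbonyl carbon over a ring of six. On the left stand two molecules. In the first, boron atom B6 carries two ring oxygens and the methylene carbon C5. The ring around boron has five atoms: boron, two oxygens and two carbons. C5 is joined to C1, and C1 is joined to C3 by a triple bond, with C3 carrying one hydrogen at the end of the chain. The second molecule is acetaldehyde, in which C9 carries a methyl group and a hydrogen and is double-bonded to O7. The right side holds a single molecule, a boron ester. C3-C9 is a new bond, and so is B6-O7, while C5-B6 breaks. O7-C9 drops to a single bond. C3-C1, a triple bond on the left, is a double bond on the right, and C1-C5 rises to a double bond. C3, C1 and C5 now make up an allene, with C5 as its methylene end. C9 bears four different partners, methyl, hydrogen, O7 and C3, and is drawn as one configuration. A reaction energy is the difference between the separate, relaxed molecules of the two sides; the two levels differ in how the energy is computed, not in the structures: the geometries are those of B3LYP-D3(BJ)/def2-SVP; all energies are electronic energies in the gas phase. This step's reaction energy reads -45.6 kcal/mol at B3LYP-D3(BJ)/def2-SVP and -41.8 kcal/mol at ωB97M-V/def2-TZVP: a shift of +3.8 kcal/mol. For this class (34 counted steps), the shift has a median of +3.8 kcal/mol, eight of ten from +2.9 kcal/mol to +4.7 kcal/mol; among those counted, this step lies inside that span. Given a further step of the class, the reaction energy at ωB97M-V/def2-TZVP is estimated as the one at B3LYP-D3(BJ)/def2-SVP plus 3.8 kcal/mol, give or take 0.9 kcal/mol, as far as that span reaches from the median; that margin is on the change of level alone. Worked on this step, -45.6 kcal/mol plus 3.8 kcal/mol makes -41.8 kcal/mol: the value at ωB97M-V/def2-TZVP, to the tenth.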